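Look at the two molecules as drawn before anything else. The azide `C[N:2]=[N+:8]=[N-:5]` is a chain of three nitrogen atoms: N2 carries a methyl group, N8 in the middle bears the formal positive charge, and N5 at the open end bears the formal negative charge. The alkene `COC(=O)[C:6](CO)=[CH2:1]` has a double bond between C6 and C1. What sits on C6? A methyl ester group and a hydroxymethyl group. What sits on C1? Only hydrogen atoms; it is a plain methylene end.

Now read the product, `COC(=O)[C@@:6]1(CO)[N:2](C)[N:8]=[N:5][CH2:1]1`. The substituted nitrogen has joined the substituted carbon: N2-C6 forms. The free nitrogen end has joined the methylene end: N5-C1 forms. That makes two new bonds, and the drawn product holds a five-membered ring. C6-C1 drops to a single bond, and so does N2-N8. C6 now has four different neighbours, so it is a stereocentre.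

At the saddle point the reacting atoms form a ring of five atoms, and the ester carbonyl group is s-trans to the reacting C6-C1 double bond. The saddle point and the minima on both sides were optimised at B3LYP-D3(BJ)/def2-SVP; each further level is a single point on those structures.

You now need a convention: energies are given in electronic energy at B3LYP-D3(BJ)/def2-SVP in the gas phase, unless something else is named, and a barrier is counted from the separated molecules. How high is the climb at the level that found the structures? The calculation gives a barrier in electronic energy above the separated molecules at B3LYP-D3(BJ)/def2-SVP in the gas phase that comes to 8.1 kcal/mol. And what comes back on the product side? The same treatment yields a reaction energy in electronic energy between the separate, relaxed molecules of the two sides at B3LYP-D3(BJ)/def2-SVP in the gas phase that comes to -28.8 kcal/mol.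

What does the next level say about the same saddle point? You get a barrier in electronic energy above the separated molecules at PBE0-D3(BJ)/def2-TZVP//B3LYP-D3(BJ)/def2-SVP in the gas phase that comes to 13.0 kcal/mol. Set against the starting value, in electronic energy in the gas phase, the change from B3LYP-D3(BJ)/def2-SVP to PBE0-D3(BJ)/def2-TZVP//B3LYP-D3(BJ)/def2-SVP raises the barrier, counted from the separated molecules, by 4.9 kcal/mol. For the whole step this level has a reaction energy in electronic energy between the separate, relaxed molecules of the two sides at PBE0-D3(BJ)/def2-TZVP//B3LYP-D3(BJ)/def2-SVP in the gas phase that comes to -29.4 kcal/mol.

One level remains. Here the computed result is a barrier in electronic energy above the separated molecules at ωB97X-D/6-311+G(d,p)//B3LYP-D3(BJ)/def2-SVP in the gas phase that comes to 15.6 kcal/mol. For the whole step you find a reaction energy in electronic energy between the separate, relaxed molecules of the two sides at ωB97X-D/6-311+G(d,p)//B3LYP-D3(BJ)/def2-SVP in the gas phase that comes to -30.8 kcal/mol. And the distance from where you started? In electronic energy in the gas phase, the change from B3LYP-D3(BJ)/def2-SVP to ωB97X-D/6-311+G(d,p)//B3LYP-D3(BJ)/def2-SVP raises the barrier, counted from the separated molecules, by 7.5 kcal/mol.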